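`CC(C)C[C@@:6]1(C)[CH:4]=[CH:1][O:3]1`

The bonds to be made and broken all lie among the atoms O3, C1, C4 and C6 in `CC(C)C[C@@:6]1(C)[CH:4]=[CH:1][O:3]1>>CC(C)C/[C:6](C)=[CH:4]/[CH:1]=[O:3]`. The step drawn here, read from left to right, is a four-electron ring opening of a 2H-oxete. The reactant `CC(C)C[C@@:6]1(C)[CH:4]=[CH:1][O:3]1` contains a four-membered ring of three carbons and one oxygen, and this ring holds one carbon-carbon double bond. Around the ring the atoms run C6, C4, C1, O3 and back to C6. C4 and C1 are the two alkene carbons, and each bears one hydrogen. O3 links the alkene carbon C1 to the saturated carbon C6. C6 is the one saturated ring atom and carries no hydrogen. Its two substituents outside the ring are a methyl group and an isobutyl group, the latter joined through its methylene carbon. With C4 and O3, these make four different groups on C6, so C6 is a stereocentre, drawn with one defined configuration. The branched end of the isobutyl group lies outside the set of reacting atoms, and the molecule carries no formal charge. O3-C6 breaks, and with that bond the ring is lost. No pair of atoms unbonded in the reactant becomes bonded in this step. The product `C/[C:6](=[CH:4]\[CH:1]=[O:3])CC(C)C` is an open-chain unsaturated aldehyde. O3-C1 rises to a double bond, which makes C1 a carbonyl carbon that keeps its hydrogen. C4-C6 rises to a double bond, and C1-C4 drops to a single bond. C6 now bears the methyl and isobutyl groups as an alkene carbon and is no stereocentre. The new double bond is drawn with C1 cis to the methyl group and trans to the isobutyl group. Both barriers count from the reactant at its lowest located minimum, at B3LYP-D3(BJ)/def2-SVP, with geometries and harmonic frequencies of that level, as an ideal gas at 298.15 K and 1 atm; in this class one molecule passes through the saddle point. Added here are the changes in zero-point energy and thermal enthalpy and the entropy term, which is minus the temperature times the change in entropy. This reaction's barrier: 22.2 kcal/mol in electronic energy, 20.0 kcal/mol in free energy; the correction is -2.2 kcal/mol. By itself the entropy term is -0.5 kcal/mol: on one molecule's way to the saddle point, translation and nearly all rotation stay as they were. Four in five of 212 counted reactions of the class show a correction from -2.6 kcal/mol to -1.0 kcal/mol, median -1.9 kcal/mol; here it lies inside that range. Among these reactions a correction of -1.9 kcal/mol brought the electronic barrier to the one in free energy, within a margin of 0.9 kcal/mol, in at least four cases in five. For this reaction the median correction gives 20.3 kcal/mol, the computed barrier 20.0 kcal/mol: a gap of 0.3 kcal/mol, inside the margin.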